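What happens along the path of `CC(C)[CH2:6][C@@:4]([C:5](C)=[O:2])([O-:1])[OH:8]>>CC(C)[CH2:6][C@@:5](C)([O-:2])[C:4](=[O:1])[OH:8]`, and how high does the energy go?

Let us begin with the bonds that have to be made and broken: C6-C5 forms and C4-C6 breaks, so the methylene carbon C6 changes its partner from C4 to C5. The branched chain on C6 goes with it.

Now put the two sides next to each other and take your time with the drawing. On the left, C4 carries four neighbours: the anionic oxygen O1, the hydroxyl oxygen O8, the methylene carbon C6 and the carbon C5. C5 there is a ketone carbon, with a double bond to O2 and a methyl group. On the right, C5 carries four neighbours: O2, now the anionic oxygen, the methyl group, C6 and C4. C4 is now the carbon of a carboxylic acid, with O1 doubly bonded and O8 still a hydroxyl oxygen. So C5 goes from three neighbours to four, and C4 goes the other way, from four neighbours to three. C4 and C5 are neighbours on both sides. O1-C4 rises to a double bond, and C5-O2 drops to a single bond. The negative charge as drawn stands on O1 on the left and on O2 on the right.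

As drawn, from left to right, this step is a 1,2-shift of a carbon group in the hydroxide adduct of an aliphatic 1,2-diketone, the migration step of the benzilic acid rearrangement.

Two conventions now, for the numbers to come. To begin with, what follows is electronic energy at B3LYP-D3(BJ)/ma-def2-SVP (with p functions on hydrogen) in a conductor-like polarizable continuum model of water wherever nothing else is named, with each barrier counted from the minimum at the reactant end of the path; the geometries were optimised in that medium too. Also, by bond order is meant the Wiberg bond order in the IAO basis, by charge the IAO charge. The path runs in one stage.

Take C6 and its two partners, C4 and C5. At 3% of the stretch of the path in which the bonds change the electronic energy at B3LYP-D3(BJ)/ma-def2-SVP (with p functions on hydrogen) in a conductor-like polarizable continuum model of water is 7.5 kcal/mol above the minimum at the reactant end of the path, with C6-C5 at 2.38 Å (bond order 0.04), C4-C6 at 1.62 Å (0.87).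

Where does the transition state lie? The transition state lies at 46% of the stretch of the path in which the bonds change.

And how does it stand when judged by the bond changes themselves? Judged by how far the bond changes have come at the transition state, 46% on average (under 40% early, over 60% late), the transition state is central; the per cent of the stretch says where it lies on the way, which is another measure.

How high is the transition state? The calculation gives a 20.9 kcal/mol barrier in electronic energy above the minimum at the reactant end of the path at B3LYP-D3(BJ)/ma-def2-SVP (with p functions on hydrogen) in a conductor-like polarizable continuum model of water. Beside it stands a 23.8 kcal/mol barrier in electronic energy above the minimum at the reactant end of the path at ωB97M-V/def2-TZVP//B3LYP-D3(BJ)/ma-def2-SVP (with p functions on hydrogen) in a conductor-like polarizable continuum model of water.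

Now turn to C5, the carbon that receives C6, and keep your eye on the same two bonds. At 74% of the stretch of the path in which the bonds change the electronic energy at B3LYP-D3(BJ)/ma-def2-SVP (with p functions on hydrogen) in a conductor-like polarizable continuum model of water is 14.4 kcal/mol above the minimum at the reactant end of the path, with C6-C5 at 1.97 Å (bond order 0.63), C4-C6 at 2.34 Å (0.11). At 74% of that stretch the path is not yet at its end: the energy there lies 18.1 kcal/mol above the minimum at the product end of the path. The step as a whole comes out with a -3.7 kcal/mol reaction energy in electronic energy between the minima at the two ends of the path at B3LYP-D3(BJ)/ma-def2-SVP (with p functions on hydrogen) in a conductor-like polarizable continuum model of water.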